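In `COC(=O)c1cccc([C:2]#[N+:8][S-:7])c1.Br[C:4]#[CH:9]>>COC(=O)c1cccc(-[c:2]2[n:8][s:7][cH:9][c:4]2Br)c1`, the reacting carbon C2 of one molecule bears a benzene ring, and on that ring the methyl ester group stands meta to the attachment of C2. C2 is triple-bonded to N8, which carries a formal positive charge. N8 is bonded to S7, which carries a formal negative charge and bears no further group. The chain of these three atoms, with a carbon at one end and a sulfur at the other, is the reacting part of this molecule. The other molecule is bromoacetylene, a chain of two carbons joined by a triple bond: C4 bears the bromine atom and C9 bears a hydrogen atom. The reaction joins the ends of the one chain to the ends of the other. Two bonds form: C2-C4 forms between the aryl-bearing carbon and the bromine-bearing carbon, and S7-C9 forms between the sulfur and the hydrogen-bearing carbon. No bond breaks as drawn. C2-N8 and C4-C9, both triple in the reactants as drawn, become bonds of the new ring. The product contains a new five-membered ring of three carbons, one nitrogen and one sulfur. In that ring C2 bears the aryl group, C4 the bromine atom and C9 the hydrogen atom. We have computed 37 reactions of this reaction's class ourselves and counted them into a card (the numbers of one class's reactions, counted together); as drawn, each of them is a 1,3-dipolar cycloaddition of a nitrile sulfide to an alkyne; these reactions all pair a nitrile sulfide with a terminal alkyne; where a reaction has more than one path, the card counts the one that bonds the substituted carbon of the alkyne to the carbon end of the dipole. All energies here are electronic, at ωB97M-V/def2-TZVP//B3LYP-D3(BJ)/def2-SVP in the gas phase, and a barrier is measured from the separated molecules. The card's barriers: median 11.8 kcal/mol; eight in ten from 10.7 kcal/mol to 12.5 kcal/mol. As an estimate for a member left out, the median of the others has a mean absolute error of 0.6 kcal/mol; for 100% of the members it lies within two kcal/mol. Estimated from the other members alone, this reaction's barrier is 11.8 kcal/mol. This reaction's own calculation finds a barrier of 10.9 kcal/mol. That lies inside the span of the card's middle eight tenths. The estimate stands 0.9 kcal/mol too high, which is larger than the 0.6 kcal/mol that the card errs by on the mean. At the saddle point, for C2-C4 eight of ten of the card's reactions have 2.38 Å to 2.40 Å, the card estimates 2.38 Å, and the calculation gives 2.39 Å; for S7-C9 eight of ten of the card's reactions have 2.66 Å to 2.68 Å, the card estimates 2.67 Å, and the calculation gives 2.67 Å.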